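`CC(C)/[CH:1]=[S+:9]/[O-:6].C[C:5]#[CH:2]`

The bonds to make and rework at C1, C2, C5, O6 and S9 can be read straight off the labelled reaction: `CC(C)/[CH:1]=[S+:9]/[O-:6].C[C:5]#[CH:2]>>CC(C)[C@H:1]1[S:9][O:6][C:5](C)=[CH:2]1`. Two bonds form. C1-C2 forms between the carbon of the carbon-sulfur double bond and the alkyne carbon that carries hydrogen. O6-C5 forms between the oxygen on sulfur and the alkyne carbon that carries the methyl group. That settles the orientation as drawn: the carbon with the isopropyl group is tied to the hydrogen-bearing end of the alkyne, and oxygen is tied to the methyl-bearing end.

Two existing bonds are also rewritten in the drawing. C1-S9 drops to a single bond. C2-C5 drops to a double bond, so the alkyne `C#CC` comes out as an alkene unit inside the product. S9-O6 is drawn single on both sides, but the drawing of `CC(C)/[CH:1]=[S+:9]/[O-:6]` puts a formal plus charge on S9 and a formal minus charge on O6, and neither charge remains in `CC1=C[C@@H](C(C)C)SO1`. No atom leaves, so everything in the two starting molecules ends up in the one product.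

Now walk round the ring of the product as drawn: C1, S9, O6, C5, C2 and back to C1, five members in all. Sulfur and oxygen stand next to each other in it, and the ring double bond runs between C5 and C2. C1 keeps its hydrogen and its isopropyl group and is the stereocentre of the product. For someone planning this ring, it is one step from two molecules, with both new bonds made in the same step. At the saddle point the reacting atoms form a ring of five atoms. How much energy does it take to reach that point?

Energies are electronic, at B3LYP-D3(BJ)/def2-SVP; the barrier is counted from the complex of the two partners; each number in a solvent rests on single points at the gas-phase geometries and is set against the gas phase; 0.5 kcal/mol or less counts as about the same. The calculation gives the ring closure a barrier of 17.1 kcal/mol in the gas phase. The isopropyl group on C1 and the methyl group on C5 carry no bond that changes. In acetonitrile the conductor-like model raises the barrier by 1.3 kcal/mol and SMD raises it by 1.0 kcal/mol. In toluene the conductor-like model raises the barrier by 0.8 kcal/mol and SMD raises it by 0.4 kcal/mol: the second counts as about the same as in the gas phase. Between the two solvents in the conductor-like model the barrier differs by 0.5 kcal/mol, which counts as about the same. By charge is meant the IAO charge. The labelled atoms are the carbons C1, C2 and C5, the oxygen O6 and the sulfur S9, and at them C1-C2 and O6-C5 form, C1-S9 drops to a single bond, C2-C5 drops to a double bond, and S9-O6 is drawn single on both sides. Signs aside, the labelled atoms bear 0.32 e less charge at the transition state than at the reactant end of the path. Take 100 steps computed alike whose labelled atoms bear over 0.10 e less charge, signs aside, at the transition state: acetonitrile in the conductor-like model lowers the barrier in 30 of them, leaves it about the same in 35 and raises it in 35; this step is among the 35 with the higher barrier; in SMD acetonitrile raises this step's barrier. B3LYP-D3(BJ)/def2-SVP puts this step's gas-phase barrier too low: on the same geometries ωB97M-V/def2-TZVP gives 24.4 kcal/mol.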